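Question: which bonds are made and which are lost in `N#C[C:6]#[N+:4][O-:8].CC(=O)/[CH:3]=[CH:5]/C(F)(F)F>>CC(=O)[C@@H:3]1[C:6](C#N)=[N:4][O:8][C@H:5]1C(F)(F)F`, and what stands at the reacting atoms?

Answer: C6-C3 and O8-C5 have to be made. As drawn, from left to right, this step is a 1,3-dipolar cycloaddition of a nitrile oxide to an alkene.

On the left stands the nitrile oxide, a chain of C6, N4 and O8 with a triple bond C6-N4, a formal positive charge on N4 and a formal negative charge on O8. C6 carries a cyano group. Its partner is an alkene with the double bond C3-C5, drawn trans: C3 bears an acetyl group and one hydrogen, and C5 bears a trifluoromethyl group and one hydrogen. On the right stands one neutral molecule, an isoxazoline, whose five-membered ring runs from C3 through C6, N4, O8 and C5 back to C3. C6-N4 drops to a double bond and C3-C5 drops to a single bond, and no pair of atoms bonded on the left comes apart on the right. N4 and O8 carry no formal charge in the ring, and O8 is bonded to both N4 and C5. C3 and C5 are stereocentres in the product.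

Both levels are run on one set of geometries, from B3LYP-D3(BJ)/def2-SVP; the comparison is of electronic energies in the gas phase; each reaction energy is taken between the separate, relaxed molecules of the two sides. This step's reaction energy is -40.5 kcal/mol at B3LYP-D3(BJ)/def2-SVP and -36.4 kcal/mol at B3LYP-D3(BJ)/def2-TZVP: a shift of +4.1 kcal/mol. In this class, with 1,539 steps counted, the median shift is +4.4 kcal/mol, with eight of ten between +3.3 kcal/mol and +5.6 kcal/mol; this step, one of those counted, lies inside that span. With a further step of this class in hand, the estimate of the reaction energy at B3LYP-D3(BJ)/def2-TZVP is the value at B3LYP-D3(BJ)/def2-SVP plus 4.4 kcal/mol, usually to within 1.2 kcal/mol, as far as that span reaches from the median; it is the shift's spread that the margin measures: how near either level comes to the true value is another matter. Applied to this step, the rule turns -40.5 kcal/mol into -36.1 kcal/mol (plus 4.4 kcal/mol); at B3LYP-D3(BJ)/def2-TZVP the calculation gives -36.4 kcal/mol; the two values lie 0.3 kcal/mol apart, inside the margin.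

How often such an estimate holds was counted on some computed cases of the class; for further cases it may hold less often.

This step's reaction energy is better taken from ωB97M-V/def2-TZVP, which on the same geometries gives -50.3 kcal/mol.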